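Which bonds change, and between which atoms, in `Cl[C:9]1=[C:1](Cl)[CH2:8][C:5](=[O:6])[CH2:7]1>>[O+:6]#[C-:5].Cl[C:9](=[CH2:7])[C:1](Cl)=[CH2:8]`, and how high is the barrier of this step? As drawn, from left to right, this step is a cheletropic loss of carbon monoxide from a cyclic ketone to a diene.

C7-C5 and C8-C5 are the two bonds that break. No bond forms between atoms that are unbonded in the reactant: the other four changes are changes of order along existing bonds. C7-C9 rises to a double bond, and C1-C8 rises to a double bond. C5-O6 rises to a triple bond. C9-C1 drops to a single bond.

The reactant `[O:6]=[C:5]1[CH2:7][C:9](Cl)=[C:1](Cl)[CH2:8]1` is a five-membered ring of carbon atoms, in the drawn order C5, C7, C9, C1, C8, and C8 is bonded to C5. C5 is the carbonyl carbon: it bears O6 by a double bond and has no hydrogen. C7 and C8 are methylene carbons, each bonded to C5 on one side and to an alkene carbon on the other. C9 and C1 are those alkene carbons, and each bears one chlorine atom. The ring has no other substituents, and chlorine stands on neither C5 nor the methylene carbons. Each of the two breaking bonds joins C5 to a methylene carbon, so both ring bonds of C5 are lost in the same step. No carbon-hydrogen or carbon-chlorine bond appears among the changes: all four hydrogens and both chlorine atoms stay on the atoms that carry them in the reactant.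

The products are new in two ways. The ring is gone, leaving the open four-carbon chain of the diene `C=C(Cl)C(=C)Cl`, with a terminal methylene group at each end and one chlorine on each inner carbon. C5 and O6 stand apart as carbon monoxide `[C-:5]#[O+:6]`, drawn with a formal negative charge on C5 and a formal positive charge on O6.

Counted from the reactant at its lowest located minimum; in this class one molecule passes through the saddle point; all at B3LYP-D3(BJ)/def2-SVP, geometries and harmonic frequencies too, as an ideal gas at 298.15 K and 1 atm. The Gibbs free energy of activation is the electronic barrier plus the changes in zero-point energy and thermal enthalpy, plus the entropy term, which is minus the temperature times the change in entropy. This reaction's barrier: 55.7 kcal/mol in electronic energy, 52.2 kcal/mol in free energy; the correction is -3.5 kcal/mol. By itself the entropy term is -1.2 kcal/mol: on one molecule's way to the saddle point, translation and nearly all rotation stay as they were. 383 reactions of the class are counted: their median correction is -3.0 kcal/mol, and four of five run from -3.6 kcal/mol to -2.4 kcal/mol; here it lies inside that range. A margin of 0.6 kcal/mol around the electronic barrier less 3.0 kcal/mol took in at least four in five of these reactions: keep it for a further reaction. Here: 52.7 kcal/mol with the median correction, 52.2 kcal/mol by the calculation: 0.5 kcal/mol apart, inside the margin.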